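`C[N@@+:7](c1ccc(Br)cc1)([CH2:3][C:1]#[CH:5])[O-:6]`

When someone quotes the barrier of this shift, which number do they mean, and from where is it counted?

Let us start with the drawing. N7 carries a formal positive charge and four substituents: a methyl group, a phenyl ring with bromine para to the nitrogen, the oxide oxygen O6 with its formal negative charge, and the methylene carbon C3. C3 is bonded to C1, and C1 is triple-bonded to the terminal carbon C5. The chain O6, N7, C3, C1, C5 has O6 at one end and C5 at the other.

The reaction as drawn is `C[N@@+:7](c1ccc(Br)cc1)([CH2:3][C:1]#[CH:5])[O-:6]>>C[N:7](c1ccc(Br)cc1)[O:6][CH:5]=[C:1]=[CH2:3]`.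

The step drawn here, read from left to right, is a [2,3] shift of propargylamine N-oxides to O-allenyl hydroxylamines.

Compare the two sides. C5-O6 forms and C3-N7 breaks, C1-C3 rises to a double bond, and C1-C5 drops from a triple to a double bond. The formal charges on N7 and O6 are gone in the product. Between these two structures stands a saddle point. How high is it? Counted from which minimum? And what do other levels make of the same structures?

Before any number, we need the terms of the count. Unless something else is named, barriers are counted from the reactant at its lowest located minimum and given in electronic energy, in the gas phase, at ωB97M-V/def2-TZVP//B3LYP-D3(BJ)/def2-SVP. On those terms, the step has a 22.6 kcal/mol barrier in electronic energy above the reactant at its lowest located minimum at ωB97M-V/def2-TZVP//B3LYP-D3(BJ)/def2-SVP in the gas phase.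

Now move the zero. The minimum at the reactant end of the path is a starting point of its own. The same saddle point carries a 21.0 kcal/mol barrier in electronic energy above the minimum at the reactant end of the path at ωB97M-V/def2-TZVP//B3LYP-D3(BJ)/def2-SVP in the gas phase. Both figures describe one saddle point.

Next, keep the structures and change the method that assigns them an energy. Keeping the structures of the saddle point and of the minima on both sides as B3LYP-D3(BJ)/def2-SVP gave them, the barrier in electronic energy above the reactant at its lowest located minimum in the gas phase is 12.6 kcal/mol at B3LYP-D3(BJ)/def2-SVP, 13.9 kcal/mol at B3LYP-D3(BJ)/6-31G(d), 23.9 kcal/mol at M06-2X/def2-TZVP, 15.5 kcal/mol at PBE0-D3(BJ)/def2-SVP and 22.6 kcal/mol at ωB97M-V/def2-TZVP.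

Each of these figures can also be read as a shift from the level that produced the geometries. Set against B3LYP-D3(BJ)/def2-SVP, B3LYP-D3(BJ)/6-31G(d)//B3LYP-D3(BJ)/def2-SVP raises the barrier, counted from the reactant at its lowest located minimum, by 1.3 kcal/mol; both barriers are in electronic energy in the gas phase. Next, set against B3LYP-D3(BJ)/def2-SVP, M06-2X/def2-TZVP//B3LYP-D3(BJ)/def2-SVP raises the barrier, counted from the reactant at its lowest located minimum, by 11.3 kcal/mol; both barriers are in electronic energy in the gas phase. Then, set against B3LYP-D3(BJ)/def2-SVP, PBE0-D3(BJ)/def2-SVP//B3LYP-D3(BJ)/def2-SVP raises the barrier, counted from the reactant at its lowest located minimum, by 2.9 kcal/mol; both barriers are in electronic energy in the gas phase.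

Where does the step lead? It ends at the O-allenyl hydroxylamine `C=C=CON(C)c1ccc(Br)cc1`. The step has a -20.2 kcal/mol reaction energy in electronic energy between the minima at the two ends of the path at ωB97M-V/def2-TZVP//B3LYP-D3(BJ)/def2-SVP in the gas phase. It shows a -27.9 kcal/mol reaction energy in electronic energy between the minima at the two ends of the path at B3LYP-D3(BJ)/def2-SVP in the gas phase.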